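`C[Si](C)(C)C[C@H:4]1[CH:1]=[CH:8][CH2:7][N:9]=[N:2]1`

Two bonds have to break, C4-N2 and C7-N9, in the reaction `C[Si](C)(C)C[C@H:4]1[CH:1]=[CH:8][CH2:7][N:9]=[N:2]1>>C[Si](C)(C)C/[CH:4]=[CH:1]\[CH:8]=[CH2:7].[N:9]#[N:2]`. As drawn, from left to right, this step is a retro-Diels-Alder loss of dinitrogen from a 3,6-dihydropyridazine to a diene. The reactant `C[Si](C)(C)C[C@H:4]1[CH:1]=[CH:8][CH2:7][N:9]=[N:2]1` is a six-membered ring of four carbons and two nitrogens. N2 and N9 are neighbours joined by a double bond, and C1 and C8 are joined by the ring's other double bond. N2 is bonded to C4, and N9 to C7. C7 is a ring methylene carrying two hydrogens. C4 is the one stereocentre: it bears one hydrogen and a trimethylsilylmethyl group, a methylene attached to a silicon with three methyl groups. With C4-N2 and C7-N9 gone, the ring is open and two molecules stand in its place. One is dinitrogen, `[N:9]#[N:2]`, in which N9-N2 rises to a triple bond. The other is the open-chain diene `[CH2:7]=[CH:8]/[CH:1]=[CH:4]\C[Si](C)(C)C`. In it C4-C1 rises to a double bond, C8-C7 rises to a double bond, and C1-C8 drops to a single bond. C4 now carries its trimethylsilylmethyl group on a double bond, cis to C8 as drawn, and C7 is a terminal methylene. In this class one molecule passes through the saddle point; its barriers here are measured from the reactant at its lowest located minimum, at B3LYP-D3(BJ)/def2-SVP, on that level's own geometries and harmonic frequencies, the gas ideal at 1 atm, 298.15 K. From electronic to Gibbs free energy a barrier adds three changes: zero-point energy, thermal enthalpy, and entropy times minus the temperature. -2.5 kcal/mol: that is the correction of this step, whose barrier is 12.5 kcal/mol in electronic energy and 10.0 kcal/mol in free energy. -1.1 kcal/mol is the entropy term by itself: translation and nearly all rotation of the single molecule carry through to the saddle point unchanged. 337 steps of the class are counted: their median correction is -1.9 kcal/mol, and four of five run from -2.3 kcal/mol to -1.3 kcal/mol; this step's correction lies under that range. To estimate a further step of this class, take 1.9 kcal/mol off its electronic barrier and expect to be within 0.6 kcal/mol, as for at least four in five counted steps. For this step the median correction gives 10.6 kcal/mol, the computed barrier 10.0 kcal/mol: a gap of 0.6 kcal/mol, inside the margin; the margin is the longer of that range's two sides from the median, so a step beyond the end nearer the median can still lie inside it.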